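Which bonds are made and broken in `CC[C:2](CC)([CH2:4]C#N)[S@@:5](C)=[O:8]>>CC[C:2](CC)=[CH:4]C#N.C[S:5][OH:8]`, and what is each molecule on the two sides?

The step drawn here, read from left to right, is a sulfoxide syn elimination.

One new bond is needed, H4-O8, and two bonds must break, H4-C4 and C2-S5. H4 passes from C4 to O8. C4-C2, a single bond in the reactant, rises to a double bond in the product. The reactant, `CC[C:2](CC)([CH2:4]C#N)[S@@:5](C)=[O:8]`, is a sulfoxide. Its sulfur, S5, is a stereocentre as drawn and carries a methyl group, the doubly bonded oxygen O8, and C2. C2 bears two ethyl groups beside S5 and C4. C4 is a methylene carbon that holds H4, another hydrogen and the cyano group. The sulfur and its oxygen therefore stand on one carbon, and the hydrogen that O8 receives stands on the neighbouring carbon. The product side has two molecules. One, `CC[C:2](=[CH:4]C#N)CC`, is an unsaturated nitrile in which the ethyl-bearing C2 is doubly bonded to C4, and C4 keeps one hydrogen beside its cyano group. The other, `C[S:5][OH:8]`, is methanesulfenic acid, with S5 singly bonded to O8 and the former H4 on O8.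

The geometries come from B3LYP-D3(BJ)/def2-SVP and stay the same at both levels; all energies are electronic energies in the gas phase; a reaction energy is the difference between the separate, relaxed molecules of the two sides. From M06-2X/def2-TZVP to ωB97M-V/def2-TZVP this step's reaction energy goes from 10.5 kcal/mol to 12.5 kcal/mol: a shift of +2.0 kcal/mol. For this class (121 counted steps), the shift has its median at +1.9 kcal/mol; +1.5 kcal/mol to +2.4 kcal/mol holds eight of ten; this step is among those counted and lies inside that span. Given a further step of the class, add 1.9 kcal/mol to its reaction energy at M06-2X/def2-TZVP to estimate the one at ωB97M-V/def2-TZVP; 0.5 kcal/mol is the margin, that span's farthest reach from its median; it is the shift's spread that the margin measures: how near either level comes to the true value is another matter. On this step: 10.5 kcal/mol plus 1.9 kcal/mol gives 12.4 kcal/mol, where ωB97M-V/def2-TZVP gives 12.5 kcal/mol; the difference, 0.1 kcal/mol, is inside the margin; without the median shift the two values lie 2.0 kcal/mol apart.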